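Start from the drawings. In `C=[CH:7][NH:6]C`, N6 carries a methyl group and one hydrogen, and it is bonded to C7, one end of a vinyl group. In `N[CH:4]=[O:5]`, C4 carries an amino group and one hydrogen and is double-bonded to O5. The product `C=[CH:7][O:5][C@H:4](N)[NH:6]C` has N6 on C4 and O5 on C7.

Reading the bond changes off those drawings: N6-C4 forms and C7-O5 forms, N6-C7 breaks, and C4-O5 drops to a single bond. In effect the carbonyl unit is inserted between N6 and C7. C4 ends up as a stereocentre with four different neighbours: the amino group, N6, O5 and a hydrogen. At the saddle point the reacting atoms N6, C4, O5 and C7 form a ring of four atoms. The geometries of the saddle point and of the minima on both sides come from B3LYP-D3(BJ)/def2-SVP in the gas phase; the two other levels are single points on those structures.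

Questions for myself: how high is the barrier of this four-atom exchange, and what does each change of level do to it?

Convention before any number: unless something else is named, an energy here is an electronic energy at B3LYP-D3(BJ)/def2-SVP in the gas phase, and a barrier is counted from the separated molecules.

Shifts come ahead of absolute values. For the single points with the Minnesota-type level, in electronic energy in the gas phase, the change from B3LYP-D3(BJ)/def2-SVP to M06-2X/def2-TZVP//B3LYP-D3(BJ)/def2-SVP lowers the barrier, counted from the separated molecules, by 1.4 kcal/mol. For the range-separated one, in electronic energy in the gas phase, the change from B3LYP-D3(BJ)/def2-SVP to ωB97M-V/def2-TZVP//B3LYP-D3(BJ)/def2-SVP lowers the barrier, counted from the separated molecules, by 2.0 kcal/mol.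

Now the barriers themselves, same order of levels: keeping the structures of the saddle point and of the minima on both sides as B3LYP-D3(BJ)/def2-SVP gave them, the barrier in electronic energy above the separated molecules in the gas phase is 62.2 kcal/mol at B3LYP-D3(BJ)/def2-SVP, 60.8 kcal/mol at M06-2X/def2-TZVP and 60.2 kcal/mol at ωB97M-V/def2-TZVP.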